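Two bonds have to be made in `CC(=O)OC[c:4]1[n:11][n:5][cH:3][n:10][n:6]1.[CH:1]#[CH:8]>>CC(=O)OC[C@:4]12[N:11]=[N:5][C@H:3]([N:10]=[N:6]1)[CH:8]=[CH:1]2`: C4-C1 and C3-C8. I read the rest off the drawing. C4, N11, N5, C3, N10 and N6 make up the six-membered ring of `CC(=O)OC[c:4]1[n:11][n:5][cH:3][n:10][n:6]1`. C4 carries the methylene with the ester group, and C3 carries a hydrogen. The two ends of `[CH:1]#[CH:8]`, C1 and C8, go onto these two ring carbons.

What else changes? C4-N6, C4-N11, N10-C3 and N5-C3 each drop to a single bond. N6-N10 and N11-N5 each rise to a double bond. C1-C8 is drawn triple on the left and double on the right. In `CC(=O)OC[C@:4]12[CH:1]=[CH:8][C@H:3]([N:5]=[N:11]1)[N:10]=[N:6]2`, C3 and C4 are joined by three bridges: N11 and N5, N6 and N10, C1 and C8.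

The step drawn here, read from left to right, is a Diels-Alder reaction of an azine with an alkyne.

I take the saddle point and the minima on both sides as optimised at B3LYP-D3(BJ)/def2-SVP. Every other level here is a single point on those geometries. My questions are plain. How high is the barrier at each level? What is the reaction energy at each level? How far does each barrier stand from the one at the geometry's own level?

I fix the convention now: here the level is B3LYP-D3(BJ)/def2-SVP in the gas phase, energies are told in electronic energy and a barrier is measured from the separated molecules, save where something else is named. The barrier comes first, and the step has an 11.2 kcal/mol barrier at B3LYP-D3(BJ)/def2-SVP in the gas phase, in electronic energy, above the separated molecules.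

I change the basis set alone. That gives a 9.3 kcal/mol barrier at B3LYP-D3(BJ)/6-31G(d)//B3LYP-D3(BJ)/def2-SVP in the gas phase, in electronic energy, above the separated molecules. The next basis set gives a 14.5 kcal/mol barrier at B3LYP-D3(BJ)/def2-TZVP//B3LYP-D3(BJ)/def2-SVP in the gas phase, in electronic energy, above the separated molecules.

Now I change the functional as well. The step then has a 10.6 kcal/mol barrier at PBE0-D3(BJ)/def2-TZVP//B3LYP-D3(BJ)/def2-SVP in the gas phase, in electronic energy, above the separated molecules. Another name brings a 16.3 kcal/mol barrier at ωB97M-V/def2-TZVP//B3LYP-D3(BJ)/def2-SVP in the gas phase, in electronic energy, above the separated molecules. The last one brings a 16.8 kcal/mol barrier at ωB97X-D/6-311+G(d,p)//B3LYP-D3(BJ)/def2-SVP in the gas phase, in electronic energy, above the separated molecules.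

Now the reaction energies, in the same order. I start from a reaction energy of -43.0 kcal/mol at B3LYP-D3(BJ)/def2-SVP in the gas phase, in electronic energy, between the separate, relaxed molecules of the two sides. The first change of basis set gives a reaction energy of -46.5 kcal/mol at B3LYP-D3(BJ)/6-31G(d)//B3LYP-D3(BJ)/def2-SVP in the gas phase, in electronic energy, between the separate, relaxed molecules of the two sides. The second gives a reaction energy of -38.2 kcal/mol at B3LYP-D3(BJ)/def2-TZVP//B3LYP-D3(BJ)/def2-SVP in the gas phase, in electronic energy, between the separate, relaxed molecules of the two sides. Then I write down a reaction energy of -48.7 kcal/mol at PBE0-D3(BJ)/def2-TZVP//B3LYP-D3(BJ)/def2-SVP in the gas phase, in electronic energy, between the separate, relaxed molecules of the two sides. Next comes a reaction energy of -41.4 kcal/mol at ωB97M-V/def2-TZVP//B3LYP-D3(BJ)/def2-SVP in the gas phase, in electronic energy, between the separate, relaxed molecules of the two sides. I close this list with a reaction energy of -41.8 kcal/mol at ωB97X-D/6-311+G(d,p)//B3LYP-D3(BJ)/def2-SVP in the gas phase, in electronic energy, between the separate, relaxed molecules of the two sides.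

Back to the barrier, and now each level against the geometry's own. I begin with the basis sets: going from B3LYP-D3(BJ)/def2-SVP to B3LYP-D3(BJ)/6-31G(d)//B3LYP-D3(BJ)/def2-SVP, in electronic energy in the gas phase, lowers the barrier, counted from the separated molecules, by 1.9 kcal/mol. Likewise, going from B3LYP-D3(BJ)/def2-SVP to B3LYP-D3(BJ)/def2-TZVP//B3LYP-D3(BJ)/def2-SVP, in electronic energy in the gas phase, raises the barrier, counted from the separated molecules, by 3.3 kcal/mol. I move on to the other functionals: going from B3LYP-D3(BJ)/def2-SVP to PBE0-D3(BJ)/def2-TZVP//B3LYP-D3(BJ)/def2-SVP, in electronic energy in the gas phase, moves the barrier, counted from the separated molecules, by 0.6 kcal/mol: the two values count as about the same. Next, going from B3LYP-D3(BJ)/def2-SVP to ωB97M-V/def2-TZVP//B3LYP-D3(BJ)/def2-SVP, in electronic energy in the gas phase, raises the barrier, counted from the separated molecules, by 5.1 kcal/mol. I finish with the last level: going from B3LYP-D3(BJ)/def2-SVP to ωB97X-D/6-311+G(d,p)//B3LYP-D3(BJ)/def2-SVP, in electronic energy in the gas phase, raises the barrier, counted from the separated molecules, by 5.6 kcal/mol.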